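`O=[C:2]1NC(O)[CH:3]=[C:7]1[OH:1]`

Three carbons, C2, C3 and C7, make up the ring of reacting atoms at the saddle point, and every bond that changes touches one of them. The starting material is `O=[C:2]1NC(O)[CH:3]=[C:7]1[OH:1]`. As drawn it is a five-membered lactam: C2 is the carbonyl carbon next to nitrogen, C7 carries the hydroxyl oxygen O1, and C3 is the other end of the ring double bond, next to the carbon with the second hydroxyl group. The product is `[H]/[O+:1]=[C-:7]\[CH:3]1C(O)N[C:2]1=O`. Reading one drawing against the other, the carbonyl carbon changes its partner. C2-C7 breaks. C2-C3 forms. The drawn product is a four-membered lactam, and in it C7 stands outside the ring as a side arm. In the drawn product C7-C3 drops to a single bond, while C7-O1 rises to a double bond, with a formal positive charge on O1 and a formal negative charge on C7. To a bench chemist this is an acyl group walking from one alkene carbon to its neighbour, leaving behind a carbon with only two partners.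

The drawings show what happens to the skeleton. They are silent on the price. How high is the climb to the saddle point? And how does that number depend on the level at which the energy is evaluated? First the conventions: the level is B3LYP-D3(BJ)/def2-SVP in the gas phase and the energies are given in electronic energy, unless something else is named; a barrier is counted from the minimum at the reactant end of the path. The saddle point and the two minima beside it were optimised at B3LYP-D3(BJ)/def2-SVP; the other levels are single points on those structures.

For the migration of C2, the calculation gives a barrier of 78.0 kcal/mol in electronic energy above the minimum at the reactant end of the path at B3LYP-D3(BJ)/def2-SVP in the gas phase. For the whole step it comes out with a reaction energy of 61.1 kcal/mol in electronic energy between the minima at the two ends of the path at B3LYP-D3(BJ)/def2-SVP in the gas phase.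

What is left when the dispersion term is taken away? Then the result is a barrier of 77.7 kcal/mol in electronic energy above the minimum at the reactant end of the path at B3LYP/def2-SVP//B3LYP-D3(BJ)/def2-SVP in the gas phase. Stated as a difference, at B3LYP-D3(BJ)/def2-SVP, in electronic energy, the D3(BJ) dispersion term moves the barrier, counted from the minimum at the reactant end of the path, by 0.3 kcal/mol, which counts as about the same. Between the two minima this level has a reaction energy of 61.0 kcal/mol in electronic energy between the minima at the two ends of the path at B3LYP/def2-SVP//B3LYP-D3(BJ)/def2-SVP in the gas phase.

What does the remaining level say of the same saddle point? For the product it yields a reaction energy of 61.3 kcal/mol in electronic energy between the minima at the two ends of the path at M06-2X/def2-TZVP//B3LYP-D3(BJ)/def2-SVP in the gas phase. For the climb it yields a barrier of 78.0 kcal/mol in electronic energy above the minimum at the reactant end of the path at M06-2X/def2-TZVP//B3LYP-D3(BJ)/def2-SVP in the gas phase. Against the geometry's own level, in electronic energy in the gas phase, the change from B3LYP-D3(BJ)/def2-SVP to M06-2X/def2-TZVP//B3LYP-D3(BJ)/def2-SVP moves the barrier, counted from the minimum at the reactant end of the path, by 0.0 kcal/mol, which counts as about the same.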